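`FC(F)(F)C[C:2](CC(F)(F)F)=[O+:7][O-:6].C[OH:4]`

Structures first. C2 is the carbon I watch. It carries two methylene groups, and each methylene group bears a trifluoromethyl group. C2 is also double-bonded to O7. O7 has a positive formal charge and is bonded to O6, which has a negative formal charge. The other molecule has O4 at its centre, with a methyl group and H4 on it.

I write the step down. The step as drawn is `FC(F)(F)C[C:2](CC(F)(F)F)=[O+:7][O-:6].C[OH:4]>>C[O:4][C:2](CC(F)(F)F)(CC(F)(F)F)[O:7][OH:6]`. As drawn, from left to right, this step is a gas-phase addition of the O-H bond of a single water or alcohol molecule across a carbonyl oxide.

Now I count. Two bonds form: C2-O4 and O6-H4. One bond breaks: O4-H4. C2-O7 drops to a single bond. I check the right-hand side. C2 there has four single bonds, to O4, to O7 and to the two methylene groups. O7 and O6 are still joined, with the former H4 now on O6. O4 keeps its methyl group. The product as drawn has no formal charges.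

Next I fix my terms. The level is B3LYP-D3(BJ)/def2-SVP in the gas phase and the energies are given in electronic energy, unless something else is named; a barrier is counted from the complex of the two partners. By bond order is meant the Wiberg bond order in the IAO basis, by charge the IAO charge. The path has a single stage. I go along it from the reactant end.

Where does the transition state lie? The transition state comes at 36% of the stretch of the path in which the bonds change. How high does it stand? The calculation gives an 8.3 kcal/mol barrier in electronic energy above the complex of the two partners at B3LYP-D3(BJ)/def2-SVP in the gas phase. Beside it I set an 8.4 kcal/mol barrier in electronic energy above the complex of the two partners at ωB97M-V/def2-TZVP//B3LYP-D3(BJ)/def2-SVP in the gas phase. How far have the bonds come at that point? The three forming and breaking bonds have made 28% of their change in bond order at the transition state, on average: by that measure (under 40% early, over 60% late) it is early; where it lies on the way, in per cent of the stretch, is another measure. Now the two bonds to H4: do O6-H4 and O4-H4 change one after the other, or in the same stretch? Along the path O6-H4 and O4-H4 change together.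

Now I look at H4, between O4 and O6, and at C2-O4. At 50% of the stretch of the path in which the bonds change the electronic energy at B3LYP-D3(BJ)/def2-SVP in the gas phase is 2.2 kcal/mol above the complex of the two partners, with C2-O4 at 1.92 Å (bond order 0.57), O6-H4 at 1.08 Å (0.61), O4-H4 at 1.40 Å (0.27).

Then I look at O6-H4 and C2-O4 once more. At 96% of that stretch the energy is -24.9 kcal/mol, with C2-O4 at 1.44 Å (bond order 0.93), O6-H4 at 0.98 Å (0.80), O4-H4 at 1.83 Å (0.06). The point at 96% of that stretch is not the path's end: its energy stands 6.4 kcal/mol above the minimum at the product end of the path. The step has a reaction energy of -31.3 kcal/mol in electronic energy between the minima at the two ends of the path at B3LYP-D3(BJ)/def2-SVP in the gas phase.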